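What is the barrier of the step `COC(OC)S(=O)(=O)[N:5]=[S@:4](C)[CH2:7][CH:3]=[CH2:9]>>COC(OC)S(=O)(=O)[N:5]([CH2:9][CH:3]=[CH2:7])[S:4]C`, and which numbers can be quoted for that one saddle point?

Sulfur S4 carries a methyl group, N5 by a double bond, and the allyl chain through C7. N5 bears a sulfonyl group with a dimethoxymethyl substituent. C7 is joined to C3, and C3 is doubly bonded to the terminal carbon C9. As drawn, C9-N5 forms, C7-S4 breaks, C3-C7 rises to a double bond and C9-C3 drops to a single bond. As drawn, from left to right, this step is a [2,3] rearrangement of an allyl sulfilimine to an N-allyl sulfenamide.

One would expect the weak allylic sulfur-carbon bond to stretch easily. The forecaster thought that the polarized nitrogen would attack the alkene end readily, and that the sulfonyl group would stabilize the reactant enough to raise the barrier a little. The forecaster inferred a figure for the barrier from these points. It also reasoned that a weak sulfur-carbon bond and a polarized sulfur-nitrogen multiple bond would give way to a strong carbon-nitrogen single bond and an ordinary sulfur-nitrogen single bond, so the reaction energy should be clearly negative.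

For the energies of this answer, unless something else is named, barriers are counted from the reactant at its lowest located minimum and given in electronic energy, in the gas phase, at ωB97M-V/def2-TZVP//B3LYP-D3(BJ)/def2-SVP. The saddle point stands at a barrier of 21.2 kcal/mol at ωB97M-V/def2-TZVP//B3LYP-D3(BJ)/def2-SVP in the gas phase, in electronic energy, above the reactant at its lowest located minimum. The blind forecast of 18.0 kcal/mol for the barrier in electronic energy above the reactant at its lowest located minimum at ωB97M-V/def2-TZVP//B3LYP-D3(BJ)/def2-SVP in the gas phase was 3.2 kcal/mol too low.

The kind of energy comes next. Zero-point energy is the first correction, and it brings a barrier of 20.4 kcal/mol at ωB97M-V/def2-TZVP//B3LYP-D3(BJ)/def2-SVP in the gas phase, in electronic energy with zero-point energy, above the reactant at its lowest located minimum. Enthalpy follows, with a barrier of 20.1 kcal/mol at ωB97M-V/def2-TZVP//B3LYP-D3(BJ)/def2-SVP in the gas phase, in enthalpy, above the reactant at its lowest located minimum. The harmonic treatment of free energy gives a barrier of 19.9 kcal/mol at ωB97M-V/def2-TZVP//B3LYP-D3(BJ)/def2-SVP in the gas phase, in free energy (harmonic, 1 atm), above the reactant at its lowest located minimum. Treating the low modes after Grimme leads to a barrier of 20.3 kcal/mol at ωB97M-V/def2-TZVP//B3LYP-D3(BJ)/def2-SVP in the gas phase, in free energy (low modes after Grimme, 1 atm), above the reactant at its lowest located minimum. A standard state is the reference pressure or concentration to which a free energy is tied. On the molar standard state, the harmonic treatment stands at a barrier of 19.9 kcal/mol at ωB97M-V/def2-TZVP//B3LYP-D3(BJ)/def2-SVP in the gas phase, in free energy (harmonic, 1 M), above the reactant at its lowest located minimum. With the low modes after Grimme, the same standard state gives a barrier of 20.3 kcal/mol at ωB97M-V/def2-TZVP//B3LYP-D3(BJ)/def2-SVP in the gas phase, in free energy (low modes after Grimme, 1 M), above the reactant at its lowest located minimum.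

The starting point of the count remains. The step has one reacting molecule, so there are no two partners to separate. The path offers a starting point of its own, and from there the climb is a barrier of 21.2 kcal/mol at ωB97M-V/def2-TZVP//B3LYP-D3(BJ)/def2-SVP in the gas phase, in electronic energy, above the minimum at the reactant end of the path.

The step ends with a reaction energy of -19.2 kcal/mol at ωB97M-V/def2-TZVP//B3LYP-D3(BJ)/def2-SVP in the gas phase, in electronic energy, between the minima at the two ends of the path. The reaction has a reaction energy of -19.2 kcal/mol at ωB97M-V/def2-TZVP//B3LYP-D3(BJ)/def2-SVP in the gas phase, in electronic energy, between the reactant and the product, each at its lowest located minimum. A second level returns a reaction energy of -26.8 kcal/mol at B3LYP-D3(BJ)/def2-SVP in the gas phase, in electronic energy, between the minima at the two ends of the path. The blind forecast of -22.0 kcal/mol for the reaction energy in electronic energy between the reactant and the product, each at its lowest located minimum at ωB97M-V/def2-TZVP//B3LYP-D3(BJ)/def2-SVP in the gas phase was 2.8 kcal/mol too low.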